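The question is which bonds change in the reaction `COC(=O)[C:6](C#N)=[N+:4]=[N-:2].Cl[C:5]#[CH:1]>>COC(=O)[C@@:6]1(C#N)[N:4]=[N:2][C:5](Cl)=[CH:1]1` and how high its barrier is.

Two bonds have to be made: C6-C1 and N2-C5. No bond breaks outright: C6-N4 drops to a single bond and the triple bond C1-C5 drops to a double bond, while N4-N2 is drawn double on both sides of the arrow.

Now the atoms themselves. C6 is the diazo carbon, and it bears the methyl ester group and the cyano group. It is double-bonded to N4, which carries the formal plus charge, and N4 is double-bonded to the terminal nitrogen N2, which carries the formal minus charge. The diazo compound thus offers a chain of three atoms whose ends are C6 and N2. The partner is chloroacetylene, a chain of two atoms: C5 bears the chlorine and C1 bears the hydrogen. Each end of the three-atom chain takes one end of the alkyne, C6 joining C1 and N2 joining C5. The chlorine therefore stands on the carbon next to N2, and the hydrogen-bearing C1 stands next to C6.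

The product is a closed ring of five atoms: C6, N4, N2, C5 and C1. It is drawn with no formal charges. In it, C6 has four single bonds, to the ester carbon, the cyano carbon, N4 and C1, and the ring holds two double bonds, N4-N2 and C5-C1. The ester group and the cyano group take no part in the bonds that change. The calculation treats all of this as one step with one saddle point, where the reacting atoms form a ring of five atoms and the ester carbonyl group is s-trans to the C6-N4 bond.

Each number in a solvent rests on single points at the gas-phase geometries, in electronic energy at B3LYP-D3(BJ)/def2-SVP, and is set against the gas phase; the barrier is counted from the complex of the two partners; up to 0.5 kcal/mol counts as about the same. The calculation gives a barrier of 23.4 kcal/mol in the gas phase. In acetonitrile the conductor-like model raises the barrier by 1.5 kcal/mol and SMD raises it by 0.8 kcal/mol. In toluene the conductor-like model raises the barrier by 0.8 kcal/mol and SMD raises it by 0.3 kcal/mol: the second counts as about the same as in the gas phase. Acetonitrile leaves the barrier 0.7 kcal/mol above where toluene leaves it, both in the conductor-like model. By charge is meant the IAO charge. The labelled atoms are, as drawn, the diazo carbon C6, the nitrogens N4 and N2 and the alkyne carbons C1 and C5, and at them C6-C1 and N2-C5 form, C6-N4 drops to a single bond and C1-C5 drops to a double bond, while N4-N2 is drawn double on both sides. The labelled atoms bear 0.23 e less charge, whatever its sign, at the transition state than at the reactant end of the path. Of every 100 steps computed alike whose labelled atoms bear over 0.10 e less charge, signs aside, at the transition state, acetonitrile in the conductor-like model lowers the barrier in 31, leaves it about the same in 38 and raises it in 31: this step is one of the 31 with the higher barrier; in SMD acetonitrile raises this step's barrier.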